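A: In `CO[C:5]1=[C:6](OC)[C@@H:4](OC(C)=O)[C:1]1=O>>CO[C:5](/[C:6](OC)=[CH:4]/OC(C)=O)=[C:1]=O` the left side carries a methoxy group on C5, a second methoxy group on C6, an acetoxy group and one hydrogen on C4, and a carbonyl oxygen on C1.

B: And the skeleton that holds them?

A: C1, C4, C6 and C5 close a four-membered ring, with a double bond between C5 and C6 and the ketone carbon C1 opposite C6. C1 has C4 on one side and C5 on the other.

B: What does the right side keep of that ring?

A: The ring is gone. The right side is an open chain of the same four carbons, in the sequence C1, C5, C6, C4, and C1 is now a ketene carbon, double-bonded to its oxygen and to C5.

B: Which bond has to go for that?

A: C1-C4 breaks. It is the one bond that breaks, and no new bond forms between atoms that were apart.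

B: Then the other changes lie in bonds that stay?

A: Yes. C1-C5 rises to a double bond, C6-C4 rises to a double bond, and C5-C6 drops to a single bond.

B: Can you draw that with arrows?

A: Two curved arrows do it. The pair of C1-C4 moves in between C4 and C6, and the second pair of the double bond between C5 and C6 moves in between C5 and C1.

B: What happens to the groups?

A: Each stays on its carbon: the methoxy groups on C5 and C6, the acetoxy group on C4, the oxygen on C1. C4 is a stereocentre on the left, and on the right it is an alkene carbon with its one hydrogen.

B: How high is the pass for this ring opening?

A: Energies are electronic, at B3LYP-D3(BJ)/def2-SVP; the barrier is counted from the minimum at the reactant end of the path; each number in a solvent rests on single points at the gas-phase geometries and is set against the gas phase; 0.5 kcal/mol or less counts as about the same. For this ring opening the calculation finds a barrier of 24.3 kcal/mol in the gas phase.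

B: In acetonitrile the conductor-like model raises the barrier by 1.3 kcal/mol and SMD raises it by 1.7 kcal/mol.

A: In toluene the conductor-like model raises the barrier by 0.7 kcal/mol and SMD raises it by 1.3 kcal/mol.

B: Of the two solvents in the conductor-like model, acetonitrile gives the higher barrier, by 0.6 kcal/mol.

A: Charges are IAO charges. The labelled atoms are C1, C4, C5 and C6, the carbons of the ring as drawn, and the bonds that change at them are C1-C4, C1-C5, C6-C4 and C5-C6.

B: The labelled atoms bear about as much charge, whatever its sign, at the transition state as at the reactant end of the path. In every 100 steps computed alike whose labelled atoms bear about as much charge, signs aside, at the transition state, acetonitrile in the conductor-like model lowers the barrier in 51, raises it in 16 and leaves it about the same in 33: this step belongs to the 16 with the higher barrier; in SMD acetonitrile raises this step's barrier.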